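The groups on and next to the reacting atoms can be read off the drawing `C[CH2:4][OH:1].FC(F)[C:3](C1CCC1)=[O:5]>>C[CH:4]=[O:1].FC(F)[C@H:3](C1CCC1)[OH:5]`. As drawn, from left to right, this step is an uncatalysed transfer of two hydrogens from an alcohol to a carbonyl group. In ethanol, C4 carries a methyl group, the hydroxyl oxygen O1 and the hydrogen H4, and O1 carries H1. In the ketone, the carbonyl carbon C3 is double-bonded to O5 and bears a difluoromethyl group and a cyclobutyl group, whose four-membered carbon ring is joined to C3 through one ring carbon. H4 passes from C4 to C3: the H4-C4 bond breaks and the H4-C3 bond forms. H1 passes from O1 to O5: the O1-H1 bond breaks and the H1-O5 bond forms. C4-O1 rises to a double bond, and C4 is the carbonyl carbon of the product acetaldehyde. C3-O5 drops to a single bond, and O5 with H1 is the hydroxyl group of the product alcohol. In that alcohol, C3 bears four different substituents, the former H4, O5, the difluoromethyl group and the cyclobutyl group, and is drawn with one defined configuration. Barriers are told in electronic energy, at B3LYP-D3(BJ)/def2-SVP; each barrier stands above the separated molecules; a solvent model enters by single points alone, on the geometries optimised in the gas phase. From the gas phase to a conductor-like polarizable continuum model of acetonitrile this step's barrier goes from 16.2 kcal/mol to 18.1 kcal/mol: a change of +1.9 kcal/mol. Looking at all 249 counted steps of this class, a median shift of +2.4 kcal/mol is found, and a span of +1.7 kcal/mol to +3.0 kcal/mol for eight of ten; this step is one of the counted; it lies within that span. Where a further step of this class comes in, the estimate of the barrier in the conductor-like model of acetonitrile is the value in the gas phase plus 2.4 kcal/mol; the margin that goes with the estimate is 0.7 kcal/mol, the span's greatest distance from the median; the margin is on the shift alone, not on how true the continuum model is. On the present step 16.2 kcal/mol plus 2.4 kcal/mol comes out at 18.6 kcal/mol; the barrier computed in the conductor-like model of acetonitrile is 18.1 kcal/mol, a distance of 0.5 kcal/mol, inside the margin; without the 2.4 kcal/mol of the rule the gap is 1.9 kcal/mol. This step's gas-phase barrier is better taken from ωB97M-V/def2-TZVP, which on the same geometries gives 25.6 kcal/mol.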